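`C[CH2:3][NH:7][N:1]=[O:8]`

A: Look at the groups first. An ethyl group sits on N7 through its methylene end, C3. N7 also carries a hydrogen and is bonded to N1, and N1 is double-bonded to O8. The step as drawn is `C[CH2:3][NH:7][N:1]=[O:8]>>[H]/[N:7]=[N:1]/[O:8][CH2:3]C`.

B: So the ethyl group leaves N7 and ends up on O8, with the hydrogen staying on N7?

A: Yes. C3-O8 forms, C3-N7 breaks, N7-N1 rises to a double bond and N1-O8 drops to a single bond. At the saddle point the reacting atoms C3, N7, N1 and O8 form a ring of four atoms.

B: Where do the structures come from?

A: The saddle point and the minima on both sides were optimised at B3LYP-D3(BJ)/def2-SVP, in the gas phase. Every other level is a single point on those structures.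

B: How high is the barrier, and how far does the number differ from level to level?

A: For the energies here, barriers are counted from the minimum at the reactant end of the path; unless something else is named they are given in electronic energy, in the gas phase, at B3LYP-D3(BJ)/def2-SVP. The geometry's own level gives a barrier in electronic energy above the minimum at the reactant end of the path at B3LYP-D3(BJ)/def2-SVP in the gas phase that comes to 54.0 kcal/mol.

B: And at B3LYP/def2-SVP?

A: That single point gives a barrier in electronic energy above the minimum at the reactant end of the path at B3LYP/def2-SVP//B3LYP-D3(BJ)/def2-SVP in the gas phase that comes to 54.2 kcal/mol.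

B: Then M06-2X/def2-TZVP and ωB97M-V/def2-TZVP?

A: The calculation has a barrier in electronic energy above the minimum at the reactant end of the path at M06-2X/def2-TZVP//B3LYP-D3(BJ)/def2-SVP in the gas phase that comes to 61.0 kcal/mol. Next stands a barrier in electronic energy above the minimum at the reactant end of the path at ωB97M-V/def2-TZVP//B3LYP-D3(BJ)/def2-SVP in the gas phase that comes to 57.7 kcal/mol.

B: What about the energy of the step as a whole?

A: The geometry's own level puts down a reaction energy of 9.3 kcal/mol in electronic energy between the minima at the two ends of the path at B3LYP-D3(BJ)/def2-SVP in the gas phase, and beside it stands a reaction energy of 9.1 kcal/mol in electronic energy between the minima at the two ends of the path at B3LYP/def2-SVP//B3LYP-D3(BJ)/def2-SVP in the gas phase. The two remaining single points give a reaction energy of 6.0 kcal/mol in electronic energy between the minima at the two ends of the path at M06-2X/def2-TZVP//B3LYP-D3(BJ)/def2-SVP in the gas phase and a reaction energy of 6.7 kcal/mol in electronic energy between the minima at the two ends of the path at ωB97M-V/def2-TZVP//B3LYP-D3(BJ)/def2-SVP in the gas phase.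

B: Now back to the barrier, level by level, in the same order. What does the dispersion term do?

A: At B3LYP-D3(BJ)/def2-SVP, in electronic energy, the D3(BJ) dispersion term moves the barrier, counted from the minimum at the reactant end of the path, by 0.2 kcal/mol, which counts as about the same.

B: And the other two?

A: Set against B3LYP-D3(BJ)/def2-SVP, M06-2X/def2-TZVP//B3LYP-D3(BJ)/def2-SVP raises the barrier, counted from the minimum at the reactant end of the path, by 7.0 kcal/mol, both in electronic energy in the gas phase. For the last of them, set against B3LYP-D3(BJ)/def2-SVP, ωB97M-V/def2-TZVP//B3LYP-D3(BJ)/def2-SVP raises the barrier, counted from the minimum at the reactant end of the path, by 3.7 kcal/mol, both in electronic energy in the gas phase.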